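Start with the rings and how they are joined. In `C(c1c([O:6][c:4]2ccc([cH:3][c:2]2-[c:7]2[n:1](nc[cH:5]2)C)C(OC)=O)ccc(S(Nc2ncns2)(=O)=O)c1)#N`, case A, a benzene ring with a methyl ester on the ring atom bonded to C3 is joined through the single bond C2-C7 to a five-membered ring holding two adjacent nitrogens. The ether oxygen O6 on C4 leads on to a further benzene ring, which carries a nitrile and a sulfonamide. In `[O:17]([c:10]1ccc([cH:11][c:14]1-[c:16]1[c:12]([CH3:9])cc2c([cH:15]1)N(C(=O)CC2(C)C)CC)CCC(=O)O)CC(F)(F)F`, case B, a benzene ring fused to a six-membered ring containing an amide is joined through the single bond C16-C14 to a second benzene ring. That second ring carries a trifluoroethyl ether and a chain ending in a carboxylic acid. In each the step is the passage of two joined aromatic rings through one plane.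

Now look at the atoms around that bond: what do they carry? Next to the axis of case A, N1 bears a methyl group, C5 bears a hydrogen, C4 bears an ether oxygen and C3 bears a hydrogen. Next to the axis of case B, C15 bears a hydrogen, C12 bears a methyl group, C11 bears a hydrogen and C10 bears an ether oxygen. You count the same set in both: a methyl group, an ether oxygen and two hydrogens. What differs is the seat of the methyl group, a ring nitrogen of a five-membered ring in case A and a ring carbon of a six-membered ring in case B. OrbMol v2 (a neural network potential) gave both geometries and energies.

Turn the bond in your mind: who meets whom? In the flat form of case A C4 lines up with C5, and C3 with N1. In the flat form of case B C12 lines up with C11, and C15 with C10. Each time, the methyl group goes by a hydrogen and the ether oxygen goes by a hydrogen.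

How far do the rings turn? At the transition state the twist of one ring against the other of case A comes to 2°; it is about 50° before the turn and about 55° after the turn. The angle between the two ring planes of case B is about 65° before the turn, 3° at the saddle point and about 55° after the turn. A turn about C10-O17 of case B comes with the motion. The potential aims to copy ωB97M-V in def2-TZVPD. Where C4 of case A passes C5, the nearest approach is O6···H5 at 2.22 Å. Where C12 of case B passes C11, the nearest approach is H9···H11 at 1.91 Å. Barriers count from the starting minimum, as gas-phase electronic energy.

What does the passage cost? You read a climb of 5.7 kcal/mol to the saddle point for case A and a saddle point 13.4 kcal/mol above the start for case B. One starting conformer of each molecule was followed. The step of case A ends 1.4 kcal/mol above its start. The end minus the start of case B is 0.2 kcal/mol, too little to call one the lower. Each molecule has a single computed transition state here, and others may exist.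

Now set the two climbs side by side. The barrier of case B is 7.7 kcal/mol higher than that of case A. Look back at the drawings: one holds a five-membered ring at the axis, the other a fused six-membered ring and a fluorinated ether chain. These are different molecules, so a gap in barrier need not come from the axis alone.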